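`Cl/[CH:5]=[CH:9]\[CH:4]=[CH2:6].CNC(=O)[CH:7]=[CH2:3]`

Two carbon-carbon bonds have to be made in this step: C6-C3 forms between the methylene ends of the two molecules, and C5-C7 forms between the chlorine-bearing carbon of the diene `Cl/[CH:5]=[CH:9]\[CH:4]=[CH2:6]` and the carbon of `CNC(=O)[CH:7]=[CH2:3]` that carries the methylamide group. No bond is broken outright. Within the diene, C6-C4 drops to a single bond and C9-C5 drops to a single bond, while C4-C9 between them rises to a double bond. In the other partner, C3-C7 drops to a single bond. The product `CNC(=O)[C@@H:7]1[C@H:5](Cl)[CH:9]=[CH:4][CH2:6][CH2:3]1` is a cyclohexene in which chlorine and the amide group stand on neighbouring ring carbons. At the saddle point the reacting atoms form a ring of six atoms; the diene is s-cis and the approach is exo.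

The saddle point and the minima on both sides were optimised at B3LYP-D3(BJ)/def2-SVP in the gas phase, and every other level enters as a single point on those structures. Two questions are then open. How high is the barrier at the geometry's own level? And what does each of the other levels make of the same step?

As a convention for what comes next, energies are given in electronic energy at B3LYP-D3(BJ)/def2-SVP in the gas phase, unless something else is named, and a barrier is counted from the separated molecules. With the optimised structures in hand, the barrier in electronic energy above the separated molecules in the gas phase, always with the saddle point and the minima on both sides as optimised at B3LYP-D3(BJ)/def2-SVP, comes to 18.1 kcal/mol at B3LYP-D3(BJ)/def2-SVP, 29.8 kcal/mol at B3LYP/6-31G(d), 29.1 kcal/mol at B3LYP/def2-SVP, 25.7 kcal/mol at ωB97M-V/def2-TZVP and 25.7 kcal/mol at ωB97X-D/6-311+G(d,p).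

The reaction energies are a separate matter. The geometry's own level yields a reaction energy of -46.8 kcal/mol in electronic energy between the separate, relaxed molecules of the two sides at B3LYP-D3(BJ)/def2-SVP in the gas phase. The single points begin with a reaction energy of -37.6 kcal/mol in electronic energy between the separate, relaxed molecules of the two sides at B3LYP/6-31G(d)//B3LYP-D3(BJ)/def2-SVP in the gas phase. Next stands a reaction energy of -37.4 kcal/mol in electronic energy between the separate, relaxed molecules of the two sides at B3LYP/def2-SVP//B3LYP-D3(BJ)/def2-SVP in the gas phase. Of the remaining two levels, one returns a reaction energy of -47.6 kcal/mol in electronic energy between the separate, relaxed molecules of the two sides at ωB97M-V/def2-TZVP//B3LYP-D3(BJ)/def2-SVP in the gas phase. The other returns a reaction energy of -49.1 kcal/mol in electronic energy between the separate, relaxed molecules of the two sides at ωB97X-D/6-311+G(d,p)//B3LYP-D3(BJ)/def2-SVP in the gas phase.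

What remains is the distance of each barrier from the value at the geometry's own level, taken in the same order. Set against B3LYP-D3(BJ)/def2-SVP, B3LYP/6-31G(d)//B3LYP-D3(BJ)/def2-SVP raises the barrier, counted from the separated molecules, by 11.7 kcal/mol, both in electronic energy in the gas phase. Set against B3LYP-D3(BJ)/def2-SVP, B3LYP/def2-SVP//B3LYP-D3(BJ)/def2-SVP raises the barrier, counted from the separated molecules, by 11.0 kcal/mol, both in electronic energy in the gas phase. Set against B3LYP-D3(BJ)/def2-SVP, ωB97M-V/def2-TZVP//B3LYP-D3(BJ)/def2-SVP raises the barrier, counted from the separated molecules, by 7.6 kcal/mol, both in electronic energy in the gas phase. Set against B3LYP-D3(BJ)/def2-SVP, ωB97X-D/6-311+G(d,p)//B3LYP-D3(BJ)/def2-SVP raises the barrier, counted from the separated molecules, by 7.6 kcal/mol, both in electronic energy in the gas phase.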